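`Clc1cccc(-[c:1]2nc[cH:6][n:5][n:4]2)c1.c1coc([C:3]#[CH:9])n1`

Notes on this step. Bonds to make: C1-C3 and C6-C9. Bonds to break: C1-N4 and N5-C6. The reaction as drawn, with labels on the reacting atoms: `Clc1cccc(-[c:1]2nc[cH:6][n:5][n:4]2)c1.c1coc([C:3]#[CH:9])n1>>Clc1cccc(-[c:1]2nc[cH:6][cH:9][c:3]2-c2ncco2)c1.[N:5]#[N:4]`. As drawn, from left to right, this step is a Diels-Alder reaction of a triazine or pyridazine with an alkyne in which dinitrogen leaves in the same kinetic step. From the saddle point the path followed at this level leads down to the aromatic ring and dinitrogen and passes the bicyclic adduct's geometry without stopping at a minimum.

Reading the structures. `Clc1cccc(-[c:1]2nc[cH:6][n:5][n:4]2)c1` is a six-membered ring with three nitrogens, and it carries a chlorophenyl group. That group stands on C1, which is bonded to N4 and to the ring nitrogen that has no label. N4 is bonded to N5, N5 is bonded to C6, and C6 bears a hydrogen. The breaking bonds C1-N4 and N5-C6 are therefore the two ring bonds on either side of the N4 and N5 pair. `[CH:9]#[C:3]c1ncco1` has a five-membered ring with one oxygen and one nitrogen, and an alkyne stands on that ring. C3 is the alkyne carbon attached to the ring, and C9 is the one that carries hydrogen. C3 has to join C1, and C9 has to join C6. `Clc1cccc(-[c:1]2nc[cH:6][cH:9][c:3]2-c2ncco2)c1` has a six-membered ring with one nitrogen. In it, the chlorophenyl group on C1 and the five-membered ring on C3 stand on neighbouring atoms. N4 and N5 leave as `N#N`. The unlabelled nitrogen and the carbon beside it stay in the ring throughout.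

Conventions for these notes: what follows is electronic energy at B3LYP-D3(BJ)/def2-SVP in the gas phase, with each barrier counted from the complex of the two partners, wherever nothing else is named. The bond orders are of Wiberg's kind, in the IAO basis.

How high is the barrier to joining C3 to C1 and C9 to C6? The calculation gives a barrier that comes to 24.7 kcal/mol above the complex of the two partners, in electronic energy at B3LYP-D3(BJ)/def2-SVP in the gas phase. A second figure for the same saddle point is a barrier that comes to 30.7 kcal/mol above the complex of the two partners, in electronic energy at ωB97M-V/def2-TZVP//B3LYP-D3(BJ)/def2-SVP in the gas phase.

Where does the transition state lie? The transition state is reached at 14% of the stretch of the path in which the bonds change. Early or late is judged here by the bond orders: on average the four forming and breaking bonds have come 19% of their way at the transition state (early under 40%, late over 60%), which makes it early; the place on the way, in per cent of the stretch, is a second measure. The path runs in two stages through a single transition state, with no minimum between them.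

Which new bond has come further at the transition state, C6-C9 or C1-C3? C6-C9 is further along than C1-C3 at the transition state. And how do C1-C3 and C1-N4 compare there? C1-C3 and C1-N4 are about equally far along at the transition state.

Now look at C6-C9 and C1-C3: 26% of the way along the stretch of the path in which the bonds change, the electronic energy at B3LYP-D3(BJ)/def2-SVP in the gas phase lies 19.5 kcal/mol above the complex of the two partners; C1-C3 measures 2.40 Å (bond order 0.32), C6-C9 measures 1.61 Å (0.84), C1-N4 measures 1.41 Å (1.13), N5-C6 measures 1.47 Å (1.00).

Do the two new bonds change at once or one after the other? Along the path C6-C9 changes before C1-C3. C6-C9 has made half of its change by 20% of the stretch of the path in which the bonds change, and C1-C3 has made half of its change by 39% of that stretch.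

And the two bonds that break, C1-N4 and N5-C6, do they change at once or one after the other? Along the path N5-C6 and C1-N4 change together. C1-N4 has made half of its change by 71% of the stretch of the path in which the bonds change, and N5-C6 has made half of its change by 69% of that stretch. Along the path C1-C3 changes before C1-N4.

Now C1-N4 and N5-C6 once more, the bonds that tie N4 and N5 to the ring: 100% of the way along the stretch of the path in which the bonds change, the electronic energy at B3LYP-D3(BJ)/def2-SVP in the gas phase lies 52.7 kcal/mol below the complex of the two partners; C1-C3 measures 1.43 Å (bond order 1.26), C6-C9 measures 1.41 Å (1.38), C1-N4 measures 2.28 Å (0.09), N5-C6 measures 2.39 Å (0.07).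

From the point at 100% of that stretch the energy has 38.3 kcal/mol yet to fall to the minimum at the product end of the path. The step as a whole has a -91.0 kcal/mol reaction energy between the minima at the two ends of the path, in electronic energy at B3LYP-D3(BJ)/def2-SVP in the gas phase.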